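The drawing `c1ccc(O[C:8]2=[CH:7][CH2:9][S:6][CH:1]=[CH:5]2)cc1>>c1ccc(O/[C:8](=[CH:5]/[CH:1]=[S:6])[CH:7]=[CH2:9])cc1` places a phenoxy group on C8. C8 is joined to C7 by a double bond and to C5 by a single bond. C7 leads on to the methylene carbon C9, and C9 is bonded to the sulfur atom S6. On the far side of sulfur, C1 carries one hydrogen and is double-bonded to C5. The reactant is thus a six-membered ring with one sulfur atom, and the phenoxy group sits on a ring carbon away from sulfur.

Comparing the two sides, S6-C9 breaks. S6-C1, C9-C7 and C8-C5 each rise to a double bond, while C7-C8 and C5-C1 each drop to a single bond.

As drawn, from left to right, this step is a six-electron ring opening of a 2H-thiopyran, in which the bond from sulfur to the saturated ring carbon breaks, to an open-chain thiocarbonyl compound with a cis middle double bond.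

The forecaster reasoned that a carbon-sulfur pi bond would be a poor replacement for a carbon-sulfur single bond. It reasoned that sulfur's diffuse orbitals would overlap badly with carbon in a pi bond. The forecaster judged that the effects of the phenoxy group and of the product's geometry would roughly cancel. The forecaster concluded that the open form would lie above the closed ring. A weak carbon-sulfur bond should keep the barrier below that of a typical carbon-carbon sigma cleavage. The forecaster reasoned that the uphill energy balance would push the transition state late and raise the barrier.

How high is the saddle point? What follows is electronic energy at ωB97M-V/def2-TZVP on geometries from B3LYP-D3(BJ)/def2-SVP in the gas phase, with each barrier counted from the reactant at its lowest located minimum, wherever nothing else is named. The calculation finds a 28.5 kcal/mol barrier in electronic energy above the reactant at its lowest located minimum at ωB97M-V/def2-TZVP//B3LYP-D3(BJ)/def2-SVP in the gas phase. The blind forecast of 32.0 kcal/mol for the barrier in electronic energy above the reactant at its lowest located minimum at ωB97M-V/def2-TZVP//B3LYP-D3(BJ)/def2-SVP in the gas phase lies 3.5 kcal/mol over the calculated value.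

The kind of energy comes next. Zero-point energy brings a 27.2 kcal/mol barrier in electronic energy with zero-point energy above the reactant at its lowest located minimum at ωB97M-V/def2-TZVP//B3LYP-D3(BJ)/def2-SVP in the gas phase. As a shift, going from electronic energy to electronic energy with zero-point energy at B3LYP-D3(BJ)/def2-SVP in the gas phase lowers the barrier, counted from the reactant at its lowest located minimum, by 1.3 kcal/mol.

The enthalpy of activation is the heat content of the saddle point minus that of the reactant, with thermal motion and the pressure-volume term included. Enthalpy brings a 27.2 kcal/mol barrier in enthalpy above the reactant at its lowest located minimum at ωB97M-V/def2-TZVP//B3LYP-D3(BJ)/def2-SVP in the gas phase. In the same terms, going from electronic energy to enthalpy at B3LYP-D3(BJ)/def2-SVP in the gas phase lowers the barrier, counted from the reactant at its lowest located minimum, by 1.3 kcal/mol.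

Free energy yields a 27.2 kcal/mol barrier in free energy (harmonic, 1 atm) above the reactant at its lowest located minimum at ωB97M-V/def2-TZVP//B3LYP-D3(BJ)/def2-SVP in the gas phase. Treating the low modes differently yields a 27.1 kcal/mol barrier in free energy (low modes after Grimme, 1 atm) above the reactant at its lowest located minimum at ωB97M-V/def2-TZVP//B3LYP-D3(BJ)/def2-SVP in the gas phase. The standard state is the remaining setting, with a 27.2 kcal/mol barrier in free energy (harmonic, 1 M) above the reactant at its lowest located minimum at ωB97M-V/def2-TZVP//B3LYP-D3(BJ)/def2-SVP in the gas phase. The low-mode treatment at that standard state closes the series with a 27.1 kcal/mol barrier in free energy (low modes after Grimme, 1 M) above the reactant at its lowest located minimum at ωB97M-V/def2-TZVP//B3LYP-D3(BJ)/def2-SVP in the gas phase.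

Where the count starts is a further question. Counted from the minimum at the reactant end of the path, the same saddle point stands at a 27.9 kcal/mol barrier in electronic energy above the minimum at the reactant end of the path at ωB97M-V/def2-TZVP//B3LYP-D3(BJ)/def2-SVP in the gas phase.

Where does the step lead? The step carries a reaction energy of 16.0 kcal/mol in electronic energy between the reactant and the product, each at its lowest located minimum at ωB97M-V/def2-TZVP//B3LYP-D3(BJ)/def2-SVP in the gas phase. The blind forecast of 12.0 kcal/mol for the reaction energy in electronic energy between the reactant and the product, each at its lowest located minimum at ωB97M-V/def2-TZVP//B3LYP-D3(BJ)/def2-SVP in the gas phase lies 4.0 kcal/mol under the calculated value. The path shows a reaction energy of 24.1 kcal/mol in electronic energy between the minima at the two ends of the path at ωB97M-V/def2-TZVP//B3LYP-D3(BJ)/def2-SVP in the gas phase. The calculation also gives a reaction energy of 17.2 kcal/mol in electronic energy between the minima at the two ends of the path at B3LYP-D3(BJ)/def2-SVP in the gas phase.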